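`CCC[N@H+:2](C)[BH3-:9].C[CH:6]=[O:1]`

Both reactions take the same carbonyl partner, `CC=O`, to the same alcohol, `CCO`, and both draw on a nitrogen-boron partner that carries a methyl group on N2. With the propyl member as the example, the reaction is drawn as `CCC[N@H+:2](C)[BH3-:9].C[CH:6]=[O:1]>>CCC[N:2](C)[BH2:9].C[CH2:6][OH:1]`. Read from the labels, H2 leaves N2 for O1 and H9 leaves B9 for C6. H2-N2 and B9-H9 break, H2-O1 and H9-C6 form, and C6-O1 drops to a single bond. In the reactant, N2 carries a formal positive charge and B9 a formal negative one; in the product `BN(C)CCC`, both are neutral.

The one difference is the group on N2: propyl in `[BH3-:9][N@@H+:2](C)CCC`, 3-chlorophenyl in `[BH3-:9][N@H+:2](C)c1cccc(Cl)c1`. This group is bonded directly to an atom that loses a bond, and B9, the neighbour of that atom, loses a bond as well. Two questions are open. What does the exchange of this group do to the barrier? And what does it do to the bonds at the transition state?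

The setting, unless another is named: electronic energy, ωB97M-V/def2-TZVP//B3LYP-D3(BJ)/def2-SVP, the gas phase, with a barrier measured from the separated molecules. In the calculation, from the 3-chlorophenyl member to the propyl member the barrier in electronic energy above the separated molecules at ωB97M-V/def2-TZVP//B3LYP-D3(BJ)/def2-SVP in the gas phase goes up by 2.5 kcal/mol, from 5.6 kcal/mol to 8.1 kcal/mol.

By bond order is meant the Wiberg bond order in the IAO basis, by charge the IAO charge, at B3LYP-D3(BJ)/def2-SVP. The group stands on N2. The next bond to ask about is H2-N2, set against H2-O1, the bond that the same hydrogen forms. At the transition state of the propyl member, H2-O1 and H2-N2 are about equally far along, and at the transition state of the 3-chlorophenyl member, H2-O1 and H2-N2 are about equally far along. The other hydrogen, H9, moves from B9, the neighbour of N2, to C6. How do its two bonds stand? At the transition state of the propyl member, B9-H9 and H9-C6 are about equally far along, and at the transition state of the 3-chlorophenyl member, B9-H9 and H9-C6 are about equally far along. How does the transfer of H9 stand against the transfer of H2? For the breaking bond at N2 and the new bond at C6, at the transition state of the propyl member, H2-N2 is less advanced than H9-C6, and H9-C6 is further along than H2-N2 at the transition state of the 3-chlorophenyl member. For the two new bonds, at the transition state of the propyl member, H2-O1 is less advanced than H9-C6, and at the transition state of the 3-chlorophenyl member, H2-O1 is less advanced than H9-C6.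

Where on the path does the saddle point lie? The transition state is early in both members. Set side by side, the two members are about the same in the share of its change in bond order that H2-O1 has made, the share of its change in bond order that H9-C6 has made, the share of its change in bond order that H2-N2 has made, the share of its change in bond order that B9-H9 has made, the charge on H2, the charge on N2, the charge on B9, the charge on H9, the charge on C6 and the charge on O1, all at the transition state.

The products on the nitrogen-boron side are `BN(C)CCC` and `BN(C)c1cccc(Cl)c1`. Where does each step end? For these two endpoints, the reaction energy in electronic energy between the separate, relaxed molecules of the two sides at ωB97M-V/def2-TZVP//B3LYP-D3(BJ)/def2-SVP in the gas phase for the propyl member, -19.0 kcal/mol, is higher than that for the 3-chlorophenyl member, -22.5 kcal/mol.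

How do the barriers stand with the energies taken at the level of the geometries? Here the barrier in electronic energy above the separated molecules at B3LYP-D3(BJ)/def2-SVP in the gas phase for the propyl member, 1.1 kcal/mol, is higher than that for the 3-chlorophenyl member, -1.9 kcal/mol.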